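Bonds made, bonds broken: I read them off `O=[C:5]([N:8]=[N+:3]=[N-:1])[c:6]1ccccc1C(F)F>>[N:1]#[N:3].O=[C:5]=[N:8][c:6]1ccccc1C(F)F`. C6-N8 forms. C6-C5 breaks. N8-N3 breaks. C5-N8 rises to a double bond. N3-N1 rises to a triple bond. The step drawn here, read from left to right, is a Curtius rearrangement. The ring carbon C6 ends up bonded to N8, and the pair N3 and N1 leaves as `N#N`. The other product is `O=C=Nc1ccccc1C(F)F`, with the difluoromethyl group still on the ring.

Now the geometries. The saddle point and the minima on both sides were optimised at B3LYP-D3(BJ)/def2-SVP, in gas phase. I hold those structures fixed from here on. Every other level is a single point on them. Two questions are open. How high is this saddle point at each level? What does the step as drawn come to at each level?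

I start at the geometry's own level. Barriers are counted from the reactant at its lowest located minimum; unless something else is named they are given in electronic energy, in the gas phase, at B3LYP-D3(BJ)/def2-SVP. For the saddle point I get a barrier of 38.7 kcal/mol in electronic energy above the reactant at its lowest located minimum at B3LYP-D3(BJ)/def2-SVP in the gas phase. For the step as drawn I get a reaction energy of -46.2 kcal/mol in electronic energy between the separate, relaxed molecules of the two sides at B3LYP-D3(BJ)/def2-SVP in the gas phase.

I take the levels in order of their names. The next level keeps the basis set. The saddle point now comes to a barrier of 38.5 kcal/mol in electronic energy above the reactant at its lowest located minimum at B3LYP/def2-SVP//B3LYP-D3(BJ)/def2-SVP in the gas phase. The two sides give a reaction energy of -49.1 kcal/mol in electronic energy between the separate, relaxed molecules of the two sides at B3LYP/def2-SVP//B3LYP-D3(BJ)/def2-SVP in the gas phase. In electronic energy in the gas phase, the change from B3LYP-D3(BJ)/def2-SVP to B3LYP/def2-SVP//B3LYP-D3(BJ)/def2-SVP moves the barrier, counted from the reactant at its lowest located minimum, by 0.2 kcal/mol, which counts as about the same.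

Now I turn to the basis set. Here I read a barrier of 33.6 kcal/mol in electronic energy above the reactant at its lowest located minimum at B3LYP-D3(BJ)/6-31G(d)//B3LYP-D3(BJ)/def2-SVP in the gas phase. For the two sides I read a reaction energy of -46.5 kcal/mol in electronic energy between the separate, relaxed molecules of the two sides at B3LYP-D3(BJ)/6-31G(d)//B3LYP-D3(BJ)/def2-SVP in the gas phase. In electronic energy in the gas phase, the change from B3LYP-D3(BJ)/def2-SVP to B3LYP-D3(BJ)/6-31G(d)//B3LYP-D3(BJ)/def2-SVP lowers the barrier, counted from the reactant at its lowest located minimum, by 5.1 kcal/mol.

One basis set remains for this functional. The saddle point stands at a barrier of 32.6 kcal/mol in electronic energy above the reactant at its lowest located minimum at B3LYP-D3(BJ)/def2-TZVP//B3LYP-D3(BJ)/def2-SVP in the gas phase. The step as drawn has a reaction energy of -50.7 kcal/mol in electronic energy between the separate, relaxed molecules of the two sides at B3LYP-D3(BJ)/def2-TZVP//B3LYP-D3(BJ)/def2-SVP in the gas phase. In electronic energy in the gas phase, the change from B3LYP-D3(BJ)/def2-SVP to B3LYP-D3(BJ)/def2-TZVP//B3LYP-D3(BJ)/def2-SVP lowers the barrier, counted from the reactant at its lowest located minimum, by 6.0 kcal/mol.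

Last, I change the functional and keep that basis set. I note a barrier of 34.4 kcal/mol in electronic energy above the reactant at its lowest located minimum at M06-2X/def2-TZVP//B3LYP-D3(BJ)/def2-SVP in the gas phase. The two sides come to a reaction energy of -54.9 kcal/mol in electronic energy between the separate, relaxed molecules of the two sides at M06-2X/def2-TZVP//B3LYP-D3(BJ)/def2-SVP in the gas phase. In electronic energy in the gas phase, the change from B3LYP-D3(BJ)/def2-SVP to M06-2X/def2-TZVP//B3LYP-D3(BJ)/def2-SVP lowers the barrier, counted from the reactant at its lowest located minimum, by 4.3 kcal/mol.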